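The ring of atoms in which the bonds change stands at the saddle point of `CNC(N)[CH:7]=[O:5].[H][H]>>CNC(N)[CH2:7][OH:5]`: four reacting atoms, C7, O5, Ha and Hb.

A carbon-hydrogen bond forms, a hydrogen-oxygen bond forms, a hydrogen-hydrogen bond breaks and a carbon-oxygen double bond becomes a single bond: this step and the other members of its class, steps that start from two molecules, taken from a public data set and computed anew, share this pattern of bonds. The sorting looks at the changing bonds and at which of them share an atom, at nothing beyond in the molecules; the members hold up to 9 non-hydrogen atoms.

Which two molecules meet? One is an aldehyde, `CNC(N)[CH:7]=[O:5]`, with C7 as its carbonyl carbon and O5 as its carbonyl oxygen. The other is the hydrogen molecule `[H][H]`, whose two atoms are Ha and Hb, bonded to each other and to nothing else. Both molecules are neutral as drawn, with no formal charge.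

What sits at the reacting atoms? C7 carries one hydrogen of its own and one carbon neighbour. That neighbour bears an amino group, a methylamino group and one hydrogen. The methylamino group is joined to it through its nitrogen, which also bears a methyl group and a hydrogen. O5 is bonded to C7 and to no other atom.

Which bonds change, and between which atoms? Two bonds form, one breaks and one changes its order. The Ha-Hb bond breaks. The C7-Hb bond forms at the carbonyl carbon, and the O5-Ha bond forms at the carbonyl oxygen. The C7-O5 double bond drops to a single bond.

What is new in the product? `CNC(N)[CH2:7][OH:5]` is an alcohol: C7 now bears Hb as its second hydrogen, and O5 bears Ha as the hydrogen of a hydroxy group.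

In this class two molecules meet at the saddle point; its barriers here are measured from the separated molecules, at B3LYP-D3(BJ)/def2-SVP, on that level's own geometries and harmonic frequencies, each gas ideal at 1 atm, 298.15 K. The Gibbs free energy of activation is the electronic barrier plus the changes in zero-point energy and thermal enthalpy, plus the entropy term, which is minus the temperature times the change in entropy. This step has an electronic barrier of 68.2 kcal/mol; in free energy it stands at 77.7 kcal/mol: a correction of +9.5 kcal/mol. Two molecules become one unit at the saddle point, so free motion turns into vibration: the entropy term alone comes to +8.9 kcal/mol. Among 44 steps of this class the correction runs from +8.0 kcal/mol to +10.2 kcal/mol in four cases of five, with +8.9 kcal/mol as its median; the step told here lies inside that range. On a further step of the class add 8.9 kcal/mol to the electronic barrier and keep a margin of 1.3 kcal/mol: that held in at least four of five counted steps. This step's own sum, 77.1 kcal/mol, misses the computed 77.7 kcal/mol by 0.6 kcal/mol: inside the margin.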